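I start where the forecaster started. It could see the structures, the bonds that change, the level and the medium. It could see no number of the calculation.

The reaction as drawn: `N#Cc1ccc([N:7]=[N+:3]=[N-:8])cc1.C[C:5]#[CH:6]>>C[c:5]1[n:7](-c2ccc(C#N)cc2)[n:3][n:8][cH:6]1`.

The step drawn here, read from left to right, is a 1,3-dipolar cycloaddition of an azide to an alkyne.

Partner A is `N#Cc1ccc([N:7]=[N+:3]=[N-:8])cc1`, which bears N3, N7 and N8, and partner B is `[CH:6]#[C:5]C`, which bears C5 and C6.

I read the drawing before anything else. N7 carries the aryl ring, and the cyano group stands para to it on that ring. N3 is the middle nitrogen, between N7 and N8. C5 carries the methyl group. C6 carries a hydrogen. Two bonds form: N7-C5 and N8-C6. The product ring holds N7, N3, N8, C6 and C5, which makes five atoms. That much is safe.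

Now the forecast. The forecaster guessed a value for the barrier and a length for each forming bond. It reasoned that the cyano group would pull electron density out of the azide through the aryl ring. It thought that this would lower the empty orbital of the dipole. The azide should then pair better with an alkyne that carries an electron-donating methyl group. That should bring the barrier down somewhat. The forecaster expected a barrier to remain because the partners would have to be pushed close together against closed-shell repulsion before a ring could be built.

For the lengths it looked at the two substituents. The aryl group on N7 and the methyl group on C5 would sit side by side at the forming bond N7-C5. The forecaster reasoned that this would leave N7-C5 the longer, less developed bond. It expected N8-C6 to be the shorter bond.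

The last guess concerned the look of the transition state. The forecaster expected a strongly exothermic step, so it reasoned that the transition state should not be late. It judged the transition state central and not early, given the barrier it expected.

I leave the forecast now and go to the calculation. The saddle point has a single imaginary frequency of 402i cm-1. The path has a single stage.

I look at N7-C5. The optimised structure has N7-C5 at 2.32 Å at the transition state. The forecast of 2.30 Å for N7-C5 proved 0.02 Å too short, which counts as a hit.

Then N8-C6. The same structure has N8-C6 at 2.05 Å. The forecast of 2.15 Å for N8-C6 proved 0.10 Å too long, which counts as a hit.

For scale I want the finished ring. Its two new bonds stand as N7-C5 at 1.37 Å at the product end of the path and N8-C6 at 1.36 Å.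

Lengths alone leave me short of a measure, so I take one. By bond order is meant the Wiberg bond order in the IAO basis, by charge the IAO charge, at B3LYP-D3(BJ)/def2-SVP. How far have the forming bonds come? The saddle point carries N7-C5 with a bond order of 0.23 at the transition state and N8-C6 with a bond order of 0.36. The bonds already there stand as N7-N3 with a bond order of 1.40, N3-N8 with a bond order of 2.10 and C5-C6 with a bond order of 2.51. N7-C5 has made 19% of its change in bond order, and N8-C6 has made 27% of its change in bond order. The two forming bonds have made 23% of their change in bond order on average. The blind forecast that the transition state would be central does not hold: the transition state is early.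

I turn to the frontier orbitals. The gap from the HOMO of partner B to the LUMO of partner A at B3LYP-D3(BJ)/def2-SVP, 5.2 eV, is smaller than the gap from the HOMO of partner A to the LUMO of partner B at B3LYP-D3(BJ)/def2-SVP, 8.2 eV. Next I ask where the charge goes. Partner A has taken up 0.10 e of charge at the transition state, and partner B has given up 0.10 e of charge at the transition state.

Now the energies. Unless something else is named, an energy here is an electronic energy at ωB97M-V/def2-TZVP on geometries from B3LYP-D3(BJ)/def2-SVP in the gas phase and a barrier is counted from the complex of the two partners. I begin with what it costs to bend the partners into shape. The electronic distortion energy of partner A at B3LYP-D3(BJ)/def2-SVP in the gas phase, 19.8 kcal/mol, is larger than that of partner B, 8.2 kcal/mol. Opposite that cost stands an electronic interaction energy of -14.3 kcal/mol between the two distorted partners at the transition state at B3LYP-D3(BJ)/def2-SVP in the gas phase.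

I look at the two ends of the path next. Between them lies a -64.5 kcal/mol reaction energy in electronic energy between the minima at the two ends of the path at ωB97M-V/def2-TZVP//B3LYP-D3(BJ)/def2-SVP in the gas phase.

One question remains, and I have saved it for here: how high is the pass?

Keeping the structures of the saddle point and of the minima on both sides as B3LYP-D3(BJ)/def2-SVP gave them, the barrier in electronic energy above the complex of the two partners in the gas phase is 19.8 kcal/mol at B3LYP-D3(BJ)/def2-SVP, 19.6 kcal/mol at PBE0-D3(BJ)/def2-SVP, 21.1 kcal/mol at PBE0-D3(BJ)/def2-TZVP, 26.3 kcal/mol at ωB97X-D/def2-TZVP and 24.9 kcal/mol at ωB97M-V/def2-TZVP. The blind forecast of 27.0 kcal/mol for the barrier in electronic energy above the complex of the two partners at ωB97M-V/def2-TZVP//B3LYP-D3(BJ)/def2-SVP in the gas phase proved 2.1 kcal/mol too high.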